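In `F[C:3]([CH:9]=[CH2:5])=[CH2:2].CNC(=O)[CH:1]=[CH2:7]>>CNC(=O)[C@H:1]1[CH2:5][CH:9]=[C:3](F)[CH2:2][CH2:7]1` the bonds to make are C5-C1 and C2-C7, and the drawing marks none to break outright. The step drawn here, read from left to right, is a Diels-Alder reaction. On the left stands `[CH2:5]=[CH:9][C:3](=[CH2:2])F`, an open chain of four carbons running from C5 through C9 and C3 to C2, with double bonds at C5-C9 and C3-C2 and a single bond at C9-C3. C5 and C2 are its methylene ends, the carbons that take up the new bonds. C3, an inner carbon of the chain, bears the fluorine. The other molecule, `[CH2:7]=[CH:1]C(=O)NC`, is an amide with a methyl group on nitrogen. Its carbon-carbon double bond is C1-C7, where C7 is a methylene end and C1 bears the methylcarbamoyl group. On the right stands one molecule, `CNC(=O)[C@H:1]1[CH2:5][CH:9]=[C:3](F)[CH2:2][CH2:7]1`, built on a six-membered carbon ring. C5-C9 drops to a single bond, C3-C2 drops to a single bond, and C1-C7 drops to a single bond. C9-C3 rises to a double bond, and the fluorine is on a carbon of that ring double bond. C1 is a stereocentre in the product, drawn with one definite configuration, and it bears the methylcarbamoyl group. C5, C2 and C7 are methylene carbons of the ring. Everything here is at B3LYP-D3(BJ)/def2-SVP in the gas phase, the geometries and harmonic frequencies too; the class is one in which two molecules become one; both reaction energies are differences between the separate, relaxed molecules of the two sides, product side less reactant side. In electronic energy the reaction energy is -46.6 kcal/mol, with zero-point energy -41.1 kcal/mol: this step's correction comes to +5.5 kcal/mol. The correction is a change in zero-point energy, the energy that every vibration keeps even at absolute zero: where two molecules join, part of their translation and rotation turns into new vibrations, which add to the product side's zero-point energy. For the 22,029 computed steps of whatever class in which two molecules become one, the largest with 28 non-hydrogen atoms, the median correction is +4.5 kcal/mol, four in five from +3.4 kcal/mol to +5.6 kcal/mol; for a similar step of a class not counted here: add 4.5 kcal/mol to its electronic reaction energy; margin 1.1 kcal/mol. That margin comes from the classes counted, most of them cycloadditions, and holds less often outside them. Set apart as this class, 4,083 counted steps show a median correction of +5.1 kcal/mol, with +3.6 kcal/mol to +5.6 kcal/mol for four in five; this step's own correction lies inside that range. On a further step of the class the estimate of the reaction energy with zero-point energy is its electronic reaction energy plus 5.1 kcal/mol, give or take 1.5 kcal/mol (how far that range reaches from its median); what the margin covers is the correction's spread, not the error of a reaction energy. On this step, by the count of molecules alone, -46.6 kcal/mol plus 4.5 kcal/mol gives -42.1 kcal/mol, 1.0 kcal/mol from the computed -41.1 kcal/mol: inside the count's margin of 1.1 kcal/mol. By the class's median, -46.6 kcal/mol plus 5.1 kcal/mol, the estimate for this step is -41.5 kcal/mol: a gap of 0.4 kcal/mol to the computed -41.1 kcal/mol, inside the class's margin of 1.5 kcal/mol; here the class's rule comes nearer.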